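In `C=C[C:2]([CH:1]=[CH2:9])=[O:3]` the carbonyl carbon C2 bears O3 and two vinyl groups; one of these is made up of C1 and C9, with C9 as its methylene end, and the other stays untouched as drawn. In `CN(C)[CH:4]=[CH2:5]` the dimethylamino group sits on C4, and C5 is the methylene end of the same double bond. The step as drawn is `C=C[C:2]([CH:1]=[CH2:9])=[O:3].CN(C)[CH:4]=[CH2:5]>>C=C[C:2]1=[CH:1][CH2:9][CH2:5][C@H:4](N(C)C)[O:3]1`. As drawn, from left to right, this step is a hetero-Diels-Alder reaction of a heterodiene with an alkene. Two bonds form, C9-C5 and O3-C4, and the product holds a six-membered ring of O3, C2, C1, C9, C5 and C4. C1-C2 rises to a double bond. C9-C1 drops to a single bond, C2-O3 drops to a single bond and C5-C4 drops to a single bond. The dimethylamino group stays on C4, and the remaining vinyl group stays on C2.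

At the saddle point, an exo structure, the reacting atoms form a ring of six atoms. That saddle point and the minima on both sides were optimised at B3LYP-D3(BJ)/def2-SVP, and every other level here is a single point on those geometries. How high is the barrier at the level of the geometries? What do the other levels give for the same structures, and how far does each barrier lie from the first value? Here the level is B3LYP-D3(BJ)/def2-SVP in the gas phase, energies are told in electronic energy and a barrier is measured from the separated molecules, save where something else is named. The calculation assigns the step a 5.2 kcal/mol barrier in electronic energy above the separated molecules at B3LYP-D3(BJ)/def2-SVP in the gas phase.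

The single points come next, one level after another. The first of them assigns the step a 12.0 kcal/mol barrier in electronic energy above the separated molecules at B3LYP/6-31G(d)//B3LYP-D3(BJ)/def2-SVP in the gas phase. The second yields a 5.1 kcal/mol barrier in electronic energy above the separated molecules at B3LYP-D3(BJ)/6-31G(d)//B3LYP-D3(BJ)/def2-SVP in the gas phase. With the third, the step shows a 5.6 kcal/mol barrier in electronic energy above the separated molecules at PBE0-D3(BJ)/def2-TZVP//B3LYP-D3(BJ)/def2-SVP in the gas phase. The fourth yields a 12.4 kcal/mol barrier in electronic energy above the separated molecules at ωB97M-V/def2-TZVP//B3LYP-D3(BJ)/def2-SVP in the gas phase.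

Now the reaction energies. The level of the geometries yields a reaction energy of -32.4 kcal/mol in electronic energy between the separate, relaxed molecules of the two sides at B3LYP-D3(BJ)/def2-SVP in the gas phase. In the same order as before, the first single point has a reaction energy of -26.2 kcal/mol in electronic energy between the separate, relaxed molecules of the two sides at B3LYP/6-31G(d)//B3LYP-D3(BJ)/def2-SVP in the gas phase. The second has a reaction energy of -33.0 kcal/mol in electronic energy between the separate, relaxed molecules of the two sides at B3LYP-D3(BJ)/6-31G(d)//B3LYP-D3(BJ)/def2-SVP in the gas phase. The third has a reaction energy of -36.4 kcal/mol in electronic energy between the separate, relaxed molecules of the two sides at PBE0-D3(BJ)/def2-TZVP//B3LYP-D3(BJ)/def2-SVP in the gas phase. The fourth has a reaction energy of -32.7 kcal/mol in electronic energy between the separate, relaxed molecules of the two sides at ωB97M-V/def2-TZVP//B3LYP-D3(BJ)/def2-SVP in the gas phase.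

How far does each barrier lie from the value at the level of the geometries? For the first single point, in electronic energy in the gas phase, the change from B3LYP-D3(BJ)/def2-SVP to B3LYP/6-31G(d)//B3LYP-D3(BJ)/def2-SVP raises the barrier, counted from the separated molecules, by 6.8 kcal/mol. For the second, in electronic energy in the gas phase, the change from B3LYP-D3(BJ)/def2-SVP to B3LYP-D3(BJ)/6-31G(d)//B3LYP-D3(BJ)/def2-SVP moves the barrier, counted from the separated molecules, by 0.1 kcal/mol: the two values count as about the same. For the third, in electronic energy in the gas phase, the change from B3LYP-D3(BJ)/def2-SVP to PBE0-D3(BJ)/def2-TZVP//B3LYP-D3(BJ)/def2-SVP moves the barrier, counted from the separated molecules, by 0.4 kcal/mol: the two values count as about the same. For the fourth, in electronic energy in the gas phase, the change from B3LYP-D3(BJ)/def2-SVP to ωB97M-V/def2-TZVP//B3LYP-D3(BJ)/def2-SVP raises the barrier, counted from the separated molecules, by 7.2 kcal/mol.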